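`CCC/[CH:3]=[N+:2]1/CCC(=O)[N-:8]1.C[CH:7]=[O:4]`

Two bonds have to be made in this step, C3-O4 and N8-C7. As drawn, C3-N2 drops to a single bond, and O4-C7 drops to a single bond as well. The reaction as drawn runs `CCC/[CH:3]=[N+:2]1/CCC(=O)[N-:8]1.C[CH:7]=[O:4]>>CCC[C@H:3]1[N:2]2CCC(=O)[N:8]2[C@@H:7](C)[O:4]1`. As drawn, from left to right, this step is a 1,3-dipolar cycloaddition of an azomethine imine to a carbonyl group.

Take the first reactant atom by atom. Its ring has five members: two nitrogens side by side, a carbonyl group and two methylene groups. N2 carries the positive formal charge and N8 the negative one. N2 is double-bonded to C3, and C3 bears a propyl chain. These three atoms, C3, N2 and N8, form the dipole, and C3 and N8 are its two ends. In the other reactant, C7 bears a methyl group and is double-bonded to O4. C3 meets O4, and N8 meets C7.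

The product as drawn has two five-membered rings that share the bond between the two nitrogens, and it carries no formal charge. The new ring runs C3, N2, N8, C7, O4 and back to C3. Both nitrogens end with three single bonds. C3 and C7 appear as stereocentres in the product, with the propyl chain on C3 and the methyl group on C7. The ring carbonyl group and the two methylene groups appear unchanged on both sides of the arrow.

Following this along the path takes two conventions. Energies are given in electronic energy at B3LYP-D3(BJ)/def2-SVP in the gas phase and a barrier is counted from the complex of the two partners, unless something else is named. Bond orders are Wiberg bond orders in the IAO basis and charges are IAO charges. The atoms to watch are C3 and O4 on one side, N8 and C7 on the other. 2% into the stretch of the path in which the bonds change, the electronic energy at B3LYP-D3(BJ)/def2-SVP in the gas phase stands at 3.3 kcal/mol above the complex of the two partners; C3-O4 is 2.57 Å long (bond order 0.04), N8-C7 is 2.46 Å long (0.10).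

Where does the transition state lie? The transition state comes at 56% of the stretch of the path in which the bonds change.

How high does it stand? The calculation gives a barrier of 14.5 kcal/mol above the complex of the two partners, in electronic energy at B3LYP-D3(BJ)/def2-SVP in the gas phase. Beside that stands a barrier of 14.2 kcal/mol above the complex of the two partners, in electronic energy at ωB97M-V/def2-TZVP//B3LYP-D3(BJ)/def2-SVP in the gas phase.

Is this transition state early, central or late? At the transition state the two forming bonds stand, on average, at 43% of their change in bond order; under 40% counts as early and over 60% as late, so it is central; the per cent of the stretch measures something else, the place on the way. The path has a single stage.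

How do the pairs C3-O4 and N8-C7 stand beyond the transition state? 77% into the stretch of the path in which the bonds change, the electronic energy at B3LYP-D3(BJ)/def2-SVP in the gas phase stands at 6.4 kcal/mol above the complex of the two partners; C3-O4 is 1.73 Å long (bond order 0.67), N8-C7 is 1.69 Å long (0.76). From the point at 77% of that stretch the energy has 17.2 kcal/mol yet to fall to the minimum at the product end of the path. The step as a whole has a -10.8 kcal/mol reaction energy between the minima at the two ends of the path, in electronic energy at B3LYP-D3(BJ)/def2-SVP in the gas phase.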